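`COC(=O)O[C:7](=[CH2:5])[CH2:3][O:9][C:6](C)=[S:8]`

Start with what sits on the reacting atoms. C7 carries the oxygen of the methyl carbonate group and is double-bonded to the methylene C5. Its other neighbour is the methylene C3, which bears O9. O9 is joined to C6, and C6 carries a methyl group and is double-bonded to S8. On the product side C5 carries S8, C3 is the methylene end of the double bond to C7, and C6 carries O9 as a carbonyl oxygen.

The step as drawn is `COC(=O)O[C:7](=[CH2:5])[CH2:3][O:9][C:6](C)=[S:8]>>COC(=O)O[C:7]([CH2:5][S:8][C:6](C)=[O:9])=[CH2:3]`.

As drawn, from left to right, this step is a concerted [3,3] rearrangement of an O-allylic thiono compound to the S-allylic thiolo compound.

S8-C5 forms and O9-C3 breaks. C6-O9 rises to a double bond while S8-C6 drops to a single bond, and C3-C7 rises to a double bond while C7-C5 drops to a single bond.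

From these structures the forecaster reasoned that trading a carbon-sulfur double bond for a carbon-oxygen double bond should make the step clearly downhill, so the transition state should sit early. It reasoned that O9-C3 would stretch ahead of S8-C5, and that the large, soft sulfur would be only weakly bonded to C5 at the transition state. The forecaster thought the carbonate oxygen on C7 and the polarisable sulfur should both help to keep the barrier down. The path should run in a single stage through one transition state, with no intermediate on the way.

For the path itself, energies are given in electronic energy at B3LYP-D3(BJ)/def2-SVP in the gas phase, unless something else is named, and a barrier is counted from the minimum at the reactant end of the path. The bond orders are of Wiberg's kind, in the IAO basis.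

The two bonds to watch are S8-C5 and O9-C3. In the calculation, at 1% of the stretch of the path in which the bonds change the electronic energy at B3LYP-D3(BJ)/def2-SVP in the gas phase is 19.8 kcal/mol above the minimum at the reactant end of the path, with S8-C5 at 2.82 Å (bond order 0.05), O9-C3 at 1.47 Å (0.87).

Where does the transition state lie? The transition state lies at 37% of the stretch of the path in which the bonds change. Looking again at S8-C5 and O9-C3, at 37% of the stretch of the path in which the bonds change the electronic energy at B3LYP-D3(BJ)/def2-SVP in the gas phase is 31.6 kcal/mol above the minimum at the reactant end of the path, with S8-C5 at 2.55 Å (bond order 0.31), O9-C3 at 1.88 Å (0.44).

At the transition state the six atoms C5, C7, C3, O9, C6 and S8 form a ring, and the calculation has it as a chair: these atoms lie roughly as in the chair form of cyclohexane, not as in its boat form.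

How high is the barrier? The computed climb comes out as a barrier of 35.8 kcal/mol in electronic energy above the minimum at the reactant end of the path at ωB97M-V/def2-TZVP//B3LYP-D3(BJ)/def2-SVP in the gas phase. Beside it stands a barrier of 31.6 kcal/mol in electronic energy above the minimum at the reactant end of the path at B3LYP-D3(BJ)/def2-SVP in the gas phase. The blind forecast of 26.0 kcal/mol for the barrier in electronic energy above the minimum at the reactant end of the path at B3LYP-D3(BJ)/def2-SVP in the gas phase came out 5.6 kcal/mol too low.

Do S8-C5 and O9-C3 change together or one after the other? At the transition state, O9-C3 is further along than S8-C5. Along the path, O9-C3 reaches half of its change at 36% of the stretch of the path in which the bonds change, and S8-C5 reaches half of its change at 50% of that stretch. Concerning the sequence, the blind forecast that O9-C3 would change before S8-C5 along the path has the numbers leaning in its favour: they put O9-C3 ahead, though not by enough on every measure for a firm call.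

The blind forecast that the transition state would be early does not hold: judged by how far the bond changes have come at the transition state, 42% on average (under 40% early, over 60% late), the transition state is central; the per cent of the stretch says where it lies on the way, which is another measure. The blind forecast that the path would run in one stage holds: the path runs in one stage.

The point at 37% of the stretch of the path in which the bonds change is not the path's end: its energy stands 44.5 kcal/mol above the minimum at the product end of the path. The calculation gives a reaction energy in electronic energy between the minima at the two ends of the path at B3LYP-D3(BJ)/def2-SVP in the gas phase that comes to -12.9 kcal/mol.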